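`CCC[n:5]1[n:8][c:6](-c2ccccc2)[o:9][c:3]1=O`

A propyl group sits on N5 and a phenyl group on C6 in the reactant of `CCC[n:5]1[n:8][c:6](-c2ccccc2)[o:9][c:3]1=O>>CCC[N-:5][N+:8]#[C:6]c1ccccc1.O=[C:3]=[O:9]`. The reactant is a neutral five-membered ring built from two nitrogens, two carbons and one oxygen. Its atoms run N5, N8, C6, O9, C3, with C3 bonded back to N5. C3 is a carbonyl carbon: it carries an oxygen outside the ring, and its ring neighbours are N5 and O9. N8 bears no substituent and is drawn with a double bond to C6. Two ring bonds break: C6-O9, which parts the phenyl-bearing carbon from the ring oxygen, and N5-C3, which parts the carbonyl carbon from the propyl-bearing nitrogen. The ring opens into two separate molecules. One of them is carbon dioxide: C3-O9 rises to a double bond, and C3 now bears two double bonds to oxygen. The other is an open-chain nitrile imine: C6-N8 rises to a triple bond, N8 now bears a positive formal charge, and N5 bears a negative one. Of this reaction's class 33 reactions are computed by us and summarised on a card (the numbers of one class's reactions, counted together); each is, as drawn, a loss of carbon dioxide from a 1,3,4-oxadiazol-2(3H)-one to a nitrile imine; all of them start from a 1,3,4-oxadiazol-2(3H)-one with a methyl, phenyl or pentafluorophenyl group at position 5 and a carbon-bound group on the nitrogen at position 3. A barrier counts from the minimum at the reactant end of the path; all energies are electronic, at ωB97M-V/def2-TZVP//B3LYP-D3(BJ)/def2-SVP in the gas phase. With 59.2 kcal/mol as their median, eight of ten of the card's barriers fall between 57.3 kcal/mol and 60.1 kcal/mol. With each member left out in turn, the median of the others misses its barrier by 0.9 kcal/mol on the mean and comes within two kcal/mol for 88% of them. Left out in its turn, this reaction is given 59.1 kcal/mol. Calculated, this reaction's barrier is 60.1 kcal/mol. Against the card's middle eight tenths this barrier lies at the span's upper edge, within 0.1 kcal/mol of that end. 1.0 kcal/mol too low: so the estimate came out, a miss about as large as the card's mean error of 0.9 kcal/mol. At the saddle point, the card has C6-O9 between 2.27 Å and 2.46 Å in eight of ten reactions and estimates 2.30 Å; calculated: 2.48 Å; the card has N5-C3 between 1.66 Å and 1.78 Å in eight of ten reactions and estimates 1.76 Å; calculated: 1.66 Å.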